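`COC(=O)[C@:3]12C[C@H](F)[C@H:4]([CH:5]=[CH:7]1)[O:6][C:9]2=O`

Let us start with the bonds: we have two to break, C3-C9 and C4-O6, and we can see both in the step as drawn: `COC(=O)[C@:3]12C[C@H](F)[C@H:4]([CH:5]=[CH:7]1)[O:6][C:9]2=O>>COC(=O)[C:3]1=[CH:7][CH:5]=[CH:4][C@@H](F)C1.O=[C:9]=[O:6]`

As drawn, from left to right, this step is a retro-Diels-Alder loss of carbon dioxide from the bicyclic adduct of a 2-pyrone and an alkene.

Let us read the drawing together. C3 carries the ester group, a methylene carbon, C7 and C9. C4 carries C5, O6 and the carbon with the fluorine. The two-atom bridge O6-C9, with its carbonyl oxygen on C9, ties C3 to C4. Once C3-C9 and C4-O6 are gone, that bridge leaves as carbon dioxide, and O6-C9 rises to a double bond. What stays behind is a six-membered ring with the ester group on C3 and the fluorine still on its carbon. In that ring C3-C7 rises to a double bond, C5-C4 rises to a double bond, and C7-C5 drops to a single bond.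

We locate the saddle point and the minima on both sides at B3LYP-D3(BJ)/def2-SVP, and every other level is a single point on those geometries. In the optimised saddle point, the carbonyl group of the ester on C3 is s-cis: its oxygen lies on the same side of its bond to C3 as the forming double bond C3-C7. So what is open? How high is the barrier at each level? Where does the reaction energy land at each level? And how far does each single point stand from the level of the geometries?

Before any number, we fix the convention: unless something else is named, an energy here is an electronic energy at B3LYP-D3(BJ)/def2-SVP in the gas phase, and a barrier is counted from the reactant at its lowest located minimum. We begin at the level of the geometries, where the step has a 29.5 kcal/mol barrier at B3LYP-D3(BJ)/def2-SVP in the gas phase, in electronic energy, above the reactant at its lowest located minimum. Our first single point brings a 36.2 kcal/mol barrier at M06-2X/6-311+G(d,p)//B3LYP-D3(BJ)/def2-SVP in the gas phase, in electronic energy, above the reactant at its lowest located minimum. The second brings a 33.1 kcal/mol barrier at PBE0-D3(BJ)/def2-TZVP//B3LYP-D3(BJ)/def2-SVP in the gas phase, in electronic energy, above the reactant at its lowest located minimum. The third brings a 36.2 kcal/mol barrier at ωB97M-V/def2-TZVP//B3LYP-D3(BJ)/def2-SVP in the gas phase, in electronic energy, above the reactant at its lowest located minimum.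

Now let us turn to the two ends of the path, with the carbon dioxide counted as its own molecule. We start again at the level of the geometries, with a reaction energy of -9.1 kcal/mol at B3LYP-D3(BJ)/def2-SVP in the gas phase, in electronic energy, between the separate, relaxed molecules of the two sides. The first single point brings a reaction energy of -8.0 kcal/mol at M06-2X/6-311+G(d,p)//B3LYP-D3(BJ)/def2-SVP in the gas phase, in electronic energy, between the separate, relaxed molecules of the two sides. The second brings a reaction energy of -7.8 kcal/mol at PBE0-D3(BJ)/def2-TZVP//B3LYP-D3(BJ)/def2-SVP in the gas phase, in electronic energy, between the separate, relaxed molecules of the two sides. The third brings a reaction energy of -7.3 kcal/mol at ωB97M-V/def2-TZVP//B3LYP-D3(BJ)/def2-SVP in the gas phase, in electronic energy, between the separate, relaxed molecules of the two sides.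

That leaves our last question, the distance of each single point from the level of the geometries, and we keep the same order on the board. We begin with this: from B3LYP-D3(BJ)/def2-SVP to M06-2X/6-311+G(d,p)//B3LYP-D3(BJ)/def2-SVP the barrier, counted from the reactant at its lowest located minimum, rises by 6.7 kcal/mol; both barriers are in electronic energy in the gas phase. Next on the board, from B3LYP-D3(BJ)/def2-SVP to PBE0-D3(BJ)/def2-TZVP//B3LYP-D3(BJ)/def2-SVP the barrier, counted from the reactant at its lowest located minimum, rises by 3.6 kcal/mol; both barriers are in electronic energy in the gas phase. And for the third single point, from B3LYP-D3(BJ)/def2-SVP to ωB97M-V/def2-TZVP//B3LYP-D3(BJ)/def2-SVP the barrier, counted from the reactant at its lowest located minimum, rises by 6.7 kcal/mol; both barriers are in electronic energy in the gas phase.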